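`CCC[C:3]#[N+:1][S-:9].c1csc([CH:5]=[CH2:6])n1`

A student asks: when the group on C3 is swapped among the four members of this ring closure, what happens to the barrier, and which other quantity changes along with it?

Let us begin with the drawn structures, taking the propyl member as the model: `CCC[C:3]#[N+:1][S-:9].c1csc([CH:5]=[CH2:6])n1>>CCC[C:3]1=[N:1][S:9][C@@H:5](c2nccs2)[CH2:6]1`. One partner is a chain of three atoms, C3, N1 and S9, and C3 carries the group that varies. The other partner is `[CH2:6]=[CH:5]c1nccs1`, the same in every member: C5 bears the thiazole ring, and C6 is the methylene end of the double bond.

Two bonds form, C3-C6 and S9-C5. C6-C5 drops to a single bond, and C3-N1, drawn triple in the reactant, is drawn double in the product. The ring of the product holds five atoms, among them one nitrogen and one sulfur.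

Now the variation. It sits directly on C3, one of the reacting atoms, and the rest of the reacting unit is drawn alike in all four. In `CCC[C:3]#[N+:1][S-:9]` a propyl chain is attached, and in `COC(=O)C[C:3]#[N+:1][S-:9]` the (methoxycarbonyl)methyl group. In both of these a methylene carbon is the atom bonded to C3, and in the second the ester group is attached to that methylene. In `[S-:9][N+:1]#[C:3]c1ccc(Cl)cc1` and `Fc1ccccc1[C:3]#[N+:1][S-:9]` a benzene ring is bonded to C3 directly. These two differ in the halogen: the chlorine stands on the ring atom opposite the attachment, and the fluorine on a ring atom next to it. As drawn, the four fall into two pairs: a methylene on C3, or a benzene ring on C3.

How high is the barrier in each member? Barriers are counted from the separated molecules; unless something else is named they are given in electronic energy, in the gas phase, at ωB97M-V/def2-TZVP//B3LYP-D3(BJ)/def2-SVP. In rising order of the barrier in electronic energy above the separated molecules at ωB97M-V/def2-TZVP//B3LYP-D3(BJ)/def2-SVP in the gas phase: the (methoxycarbonyl)methyl member, 6.2 kcal/mol; the 4-chlorophenyl member, 7.4 kcal/mol, and the 2-fluorophenyl member, 7.7 kcal/mol, and the propyl member, 7.8 kcal/mol, about the same. The whole series spans a range of 1.6 kcal/mol between the lowest and the highest value of the barrier in electronic energy above the separated molecules at ωB97M-V/def2-TZVP//B3LYP-D3(BJ)/def2-SVP in the gas phase in the series.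

Which other quantity changes from member to member along with this barrier? Take one at a time, beginning with the reaction energy. In rising order of the reaction energy in electronic energy between the separate, relaxed molecules of the two sides at ωB97M-V/def2-TZVP//B3LYP-D3(BJ)/def2-SVP in the gas phase: the (methoxycarbonyl)methyl member, -53.9 kcal/mol; the 2-fluorophenyl member, -51.1 kcal/mol, and the 4-chlorophenyl member, -51.1 kcal/mol, about the same; the propyl member, -48.9 kcal/mol.

The next quantities belong to the saddle point itself, and for them by bond order is meant the Wiberg bond order in the IAO basis, by charge the IAO charge, at B3LYP-D3(BJ)/def2-SVP. What does S9 carry there? In rising order of the charge on S9 at the transition state: the propyl member, 0.01 e, and the (methoxycarbonyl)methyl member, 0.02 e, about the same; the 4-chlorophenyl member, 0.05 e, and the 2-fluorophenyl member, 0.07 e, about the same. And what of the atom that bears the varied group? The optimised structures of the pair with a methylene show C3 with a charge of 0.11 e at the transition state of the propyl member and C3 with a charge of 0.10 e at the transition state of the (methoxycarbonyl)methyl member. Those of the pair with a benzene ring show C3 with a charge of 0.10 e at the transition state of the 4-chlorophenyl member and C3 with a charge of 0.10 e at the transition state of the 2-fluorophenyl member.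

How far have the two new bonds come at that point? The transition state is early in all four members. In the pair with a methylene on C3, the two forming bonds have made 26% of their change in bond order on average at the transition state of the propyl member, and the two forming bonds have made 24% of their change in bond order on average at the transition state of the (methoxycarbonyl)methyl member. In the pair with a benzene ring on C3, the two forming bonds have made 25% of their change in bond order on average at the transition state of the 4-chlorophenyl member, and the two forming bonds have made 26% of their change in bond order on average at the transition state of the 2-fluorophenyl member.

Finally, how evenly do the bonds change? The pair with a methylene has a synchronicity of 0.82 at the transition state of the propyl member and a synchronicity of 0.81 at the transition state of the (methoxycarbonyl)methyl member. The pair with a benzene ring has a synchronicity of 0.83 at the transition state of the 4-chlorophenyl member and a synchronicity of 0.83 at the transition state of the 2-fluorophenyl member.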